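`CC(C)(c1ccccc1F)[C:9]#[CH:2].Cl[B:1](Cl)[Cl:3]`

The bonds to make are C2-B1 and C9-Cl3, and the bond to break is B1-Cl3, in this reaction: `CC(C)(c1ccccc1F)[C:9]#[CH:2].Cl[B:1](Cl)[Cl:3]>>CC(C)(c1ccccc1F)/[C:9](=[CH:2]/[B:1](Cl)Cl)[Cl:3]`. As drawn, from left to right, this step is a haloboration of an alkyne, boron and the halogen adding to one side over four centres.

One partner is `[CH:2]#[C:9]C(C)(C)c1ccccc1F`, a terminal alkyne with its triple bond between C2 and C9. C2 is the end carbon and carries a single hydrogen. C9 is the inner carbon, joined to a quaternary carbon that bears two methyl groups and a benzene ring. That ring carries a fluorine on the ring carbon next to the one joined to the quaternary carbon. The other partner is `Cl[B:1](Cl)[Cl:3]`, boron trichloride, with B1 at the centre and three chlorines around it. Cl3 is one of these three, and in the drawing it is no different from the other two.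

Boron goes to the end of the alkyne: C2-B1 forms at the carbon with the hydrogen. The chlorine goes to the inner carbon: C9-Cl3 forms at the carbon next to the quaternary centre. B1-Cl3 breaks, and C2-C9 drops to a double bond.

The product is `CC(C)(/[C:9]([Cl:3])=[CH:2]/[B:1](Cl)Cl)c1ccccc1F`. In it, C2 bears its hydrogen and a boron with two chlorines, while C9 bears Cl3 and the quaternary carbon. B1 and Cl3 stand on the same side of the new double bond.

Gas phase, electronic energies, barriers from the separated molecules; the geometries come from B3LYP-D3(BJ)/def2-SVP. +4.1 kcal/mol: by so much this step's barrier moves from B3LYP-D3(BJ)/def2-SVP, 6.6 kcal/mol, to ωB97M-V/def2-TZVP, 10.7 kcal/mol. The 53 steps of its class computed alike show +4.2 kcal/mol in the median for that change, eight of ten between +2.6 kcal/mol and +4.9 kcal/mol: this step lies inside that span. What carries over to a next step computed alike is the barrier at B3LYP-D3(BJ)/def2-SVP plus the class's median, with an allowance of 1.6 kcal/mol, as an estimate of the barrier at ωB97M-V/def2-TZVP: the sum lay that near in eight of ten or more of the steps counted. Left as it stands, this step's 6.6 kcal/mol at B3LYP-D3(BJ)/def2-SVP lies 4.1 kcal/mol from its barrier at ωB97M-V/def2-TZVP; with the median added the sum reads 10.8 kcal/mol and misses by 0.1 kcal/mol: within the allowance. This step is one of the 53 steps counted.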